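Bonds to account for, by label, in `COc1cccc([C@H:10]2[CH:5]=[CH:3][CH2:4][CH:9]=[CH:6]2)c1>>COc1cccc(-[c:10]2[cH:5][cH:3][cH:4][cH:9][cH:6]2)c1.[H][H]`: H10-H4 has to be made, and H10-C10 and C4-H4 have to be broken.

As drawn, from left to right, this step is a loss of dihydrogen from a cyclohexa-1,4-diene to an arene.

The reactant is a six-membered carbocycle with two ring double bonds, C5-C3 and C9-C6, drawn between two saturated ring carbons, C10 and C4. These two carbons stand opposite each other in the ring: C5 and C3 link them along one side, C6 and C9 along the other. C10 carries H10 and a phenyl ring, and that phenyl ring has a methoxy group meta to the point of attachment. C4 is a methylene carbon, with H4 and one further hydrogen on it. H10 and H4 each leave a different ring carbon and end up bonded to each other in dihydrogen, the second product. The other product is a biaryl: the diene ring is now a benzene ring, with the methoxyphenyl group and no hydrogen on C10, and one hydrogen on C4.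

Gas phase, electronic energies, barriers from the reactant at its lowest located minimum; the geometries come from B3LYP-D3(BJ)/def2-SVP.

This step's barrier reads 45.4 kcal/mol at B3LYP-D3(BJ)/def2-SVP and 45.7 kcal/mol at B3LYP-D3(BJ)/def2-TZVP, a move by +0.3 kcal/mol.

That move has a median of +0.4 kcal/mol in its class (100 steps computed alike) and runs from +0.2 kcal/mol to +0.6 kcal/mol in eight of ten: this step lies inside that span.

Add the class's median to a barrier at B3LYP-D3(BJ)/def2-SVP: in eight of ten or more of these steps the sum lay within 0.2 kcal/mol of the barrier at B3LYP-D3(BJ)/def2-TZVP; on a next step of the class allow for as much.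

This step's own barriers, 45.4 kcal/mol at B3LYP-D3(BJ)/def2-SVP and 45.7 kcal/mol at B3LYP-D3(BJ)/def2-TZVP, differ by 0.3 kcal/mol; the class's median added gives a sum of 45.8 kcal/mol, 0.1 kcal/mol away: within the allowance.

This step is one of the 100 steps counted.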